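Question: in the step `[CH:2]#[N+:1][O-:9].c1ccc([C:8](c2ccccc2)=[S:3])cc1>>c1ccc([C:8]2(c3ccccc3)[O:9][N:1]=[CH:2][S:3]2)cc1`, which bonds are new on the product side, which are gone, and where does the computed result of this step stand within its class?

In `[CH:2]#[N+:1][O-:9]` the carbon C2 bears a single hydrogen and no other group, and it is triply bonded to N1; N1 carries a formal positive charge and is bonded to O9, which carries a formal negative charge. In `c1ccc([C:8](c2ccccc2)=[S:3])cc1` the carbon C8 bears two phenyl groups and is joined to S3 by a double bond, and S3 has no further substituent. The step drawn here, read from left to right, is a 1,3-dipolar cycloaddition of a nitrile oxide to a thiocarbonyl group.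

Two bonds form. C2-S3 forms as a new bond, joining the hydrogen-bearing carbon of the nitrile oxide to the sulfur of the thioketone. O9-C8 forms as the second new bond, joining the oxygen of the nitrile oxide to the phenyl-bearing carbon of the thioketone. S3-C8 drops to a single bond. C2-N1 is a triple bond on the left and a double bond on the right. No bond breaks outright as drawn.

The right side holds one molecule, `c1ccc([C:8]2(c3ccccc3)[O:9][N:1]=[CH:2][S:3]2)cc1`, with a ring of five atoms in the order C8, O9, N1, C2, S3, and S3 is bonded to C8. In this product C8 has four neighbours, the two phenyl groups, O9 and S3, and C2 has three, the hydrogen, N1 and S3. The product carries no formal charge on any atom.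

Each reaction energy is taken between the separate, relaxed molecules of the two sides; all energies are electronic energies in the gas phase; both levels are run on one set of geometries, from B3LYP-D3(BJ)/def2-SVP. This step's reaction energy is -26.8 kcal/mol at B3LYP/def2-SVP and -33.4 kcal/mol at B3LYP-D3(BJ)/def2-SVP, a shift of -6.6 kcal/mol. For this class (74 counted steps), the same change of level shifts the reaction energy by -6.9 kcal/mol in the median, by -8.0 kcal/mol to -5.5 kcal/mol in eight of ten; this step, not one of those counted, lies inside that span. Given a further step of the class, the class's rule gives that step's reaction energy at B3LYP-D3(BJ)/def2-SVP as the one at B3LYP/def2-SVP less 6.9 kcal/mol; 1.4 kcal/mol is the margin, as far as that span reaches from the median; the margin is on the shift between the two levels alone, not on how accurate either level is. For this step the rule yields -26.8 kcal/mol less 6.9 kcal/mol, that is -33.7 kcal/mol; at B3LYP-D3(BJ)/def2-SVP the calculation gives -33.4 kcal/mol; the two values lie 0.3 kcal/mol apart, inside the margin; without the median shift the two values lie 6.6 kcal/mol apart. With the geometries unchanged, a better level, ωB97M-V/def2-TZVP, gives this step a reaction energy of -41.8 kcal/mol.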